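`COC(=O)O[C:2]1=[CH:1][C@@:7](C)([C:8](=O)OC)[CH:3]=[CH:4]1`

Look at the ring before anything else. You have a five-membered ring of carbons, and C7 is its one saturated member. C7 carries a methyl group and an ester group, joined through the carbonyl carbon C8. Next door, C3 carries only a hydrogen. On the other side of C7 stands C1, also with a hydrogen, and C2 beyond it carries the oxygen of a methyl carbonate group. Here is the step as drawn: `COC(=O)O[C:2]1=[CH:1][C@@:7](C)([C:8](=O)OC)[CH:3]=[CH:4]1>>COC(=O)O[C:2]1=[CH:4][C@H:3]([C:8](=O)OC)[C:7](C)=[CH:1]1`. The step drawn here, read from left to right, is a [1,5]-sigmatropic shift of an acyl group around a cyclopentadiene ring.

Which bonds must change? C8-C7 breaks and C8-C3 forms. C7-C1 rises to a double bond and C3-C4 drops to a single bond, while C4-C2 rises to a double bond and C2-C1 drops to a single bond. On the right-hand side, C3 is the saturated ring carbon, with the ester group and a hydrogen, and C7 keeps its methyl group on a double bond to C1.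

What would you reckon from the structures alone? The forecaster pictured C8 bridging C7 and C3 in a three-centre arrangement. The forecaster reasoned that this uncatalysed shift would break a strong carbon-carbon bond, and it judged the barrier from that. The forecaster expected the two ends of the reaction to lie close in energy. With such a symmetric bridge, the transition state should sit near the middle of the path. The forecaster expected the breaking and forming bonds to change together. No intermediate should appear, and the path should run as a single smooth stage.

Now walk along the path from the reactant end. Unless something else is named, an energy here is an electronic energy at B3LYP-D3(BJ)/def2-SVP in the gas phase, and a barrier is counted from the minimum at the reactant end of the path. Charges are IAO charges and bond orders are Wiberg bond orders in the IAO basis.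

Turn to C8, and keep your eye on C8-C7 and C8-C3. 50% into the stretch of the path in which the bonds change, the electronic energy at B3LYP-D3(BJ)/def2-SVP in the gas phase stands at 28.0 kcal/mol above the minimum at the reactant end of the path; C8-C3 is 1.91 Å long (bond order 0.40), C8-C7 is 1.90 Å long (0.44).

Where does the transition state lie? The transition state comes at 51% of the stretch of the path in which the bonds change. The blind forecast that the transition state would be central holds: judged by how far the bond changes have come at the transition state, 50% on average (under 40% early, over 60% late), the transition state is central; the per cent of the stretch says where it lies on the way, which is another measure.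

How do the two bonds compare in their timing? C8-C7 reaches half of its change at 48% of the stretch of the path in which the bonds change, and C8-C3 reaches half of its change at 54% of that stretch. The blind forecast that the two bonds would change together along the path has the numbers leaning against it: they put the breaking of C8-C7 ahead, though not by enough on every measure for a firm call.

How high is the pass? The calculation gives a 30.9 kcal/mol barrier in electronic energy above the minimum at the reactant end of the path at ωB97M-V/def2-TZVP//B3LYP-D3(BJ)/def2-SVP in the gas phase. The path itself carries a 28.1 kcal/mol barrier in electronic energy above the minimum at the reactant end of the path at B3LYP-D3(BJ)/def2-SVP in the gas phase. The blind forecast of 32.0 kcal/mol for the barrier in electronic energy above the minimum at the reactant end of the path at B3LYP-D3(BJ)/def2-SVP in the gas phase was 3.9 kcal/mol too high.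

Go on down the far side, again with C8-C3 and C8-C7 in view. 99% into the stretch of the path in which the bonds change, the electronic energy at B3LYP-D3(BJ)/def2-SVP in the gas phase stands at 5.8 kcal/mol above the minimum at the reactant end of the path; C8-C3 is 1.56 Å long (bond order 0.88), C8-C7 is 2.27 Å long (0.05). The point at 99% of that stretch is not the path's end: its energy stands 8.6 kcal/mol above the minimum at the product end of the path. The step has a reaction energy of -2.8 kcal/mol in electronic energy between the minima at the two ends of the path at B3LYP-D3(BJ)/def2-SVP in the gas phase. The blind forecast that the path would run in one stage holds: the path has a single stage.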